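`CS[C:9](=[S:1])[O:4][c:7]1ccccc1[N+](=O)[O-]>>CS[C:9]([S:1][c:7]1ccccc1[N+](=O)[O-])=[O:4]`

`COc1cccc[c:7]1[O:4][C:9](SC)=[S:1]>>COc1cccc[c:7]1[S:1][C:9](SC)=[O:4]`

The pair shown is made of two reactions of a single class: each time, from left to right as drawn, a 1,3 shift of an aryl group from oxygen to sulfur in O-aryl thiono compounds.

As someone who makes molecules, I start with the core that the nitro member and the methoxy member share. On the left-hand side of each stands one molecule, a benzene ring whose carbon C7 carries O4. O4 is joined by a single bond to C9, and C9 carries S1 through a double bond and also a methylthio group. The right-hand side of each is again one molecule, built from the same atoms. The new bond on the right-hand side is C7-S1, and C7-O4 is gone. O4-C9 rises to a double bond, and C9-S1 drops to a single bond. The one group that changes from member to member is the ring substituent: a nitro group in the nitro member, a methoxy group in the methoxy member. On both sides of each reaction this group stands on the ring carbon next to C7, so it sits next to an atom whose bonds change, and not on one. Counted from that ring carbon, O4 on the left-hand side and S1 on the right-hand side each lie two bonds away, and C9 three.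

Lower means more negative or less positive, and a lower member is named only where the two differ by more than 1.0 kcal/mol; for both members the reaction energy is taken between the reactant and the product, each at its lowest located minimum, right-hand side less left-hand side; reactants and products keep the structures optimised at B3LYP-D3(BJ)/def2-SVP, where their harmonic frequencies are computed as well; the level B3LYP-D3(BJ)/def2-SVP and the gas phase are common to the four reaction energies; a molecule's zero-point-corrected energy takes in, beside the electronic energy, the energy that its harmonic vibrations keep at absolute zero.

The nitro member's reaction energy in electronic energy amounts to -12.1 kcal/mol, the methoxy member's to -14.3 kcal/mol; the difference comes to 2.2 kcal/mol, and the lower value belongs to the methoxy member.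

The reaction energies in the zero-point-corrected energy are -12.7 kcal/mol (the nitro member) and -14.8 kcal/mol (the methoxy member), so that the methoxy member lies 2.1 kcal/mol lower.

The methoxy member's reaction energy less the nitro member's equals the energy of an exchange on paper, in which the methoxy member's reaction runs forwards and the nitro member's backwards.

As the kind of energy changes, the nitro member's reaction energy shifts by -0.6 kcal/mol, the methoxy member's by -0.5 kcal/mol; the difference reads -2.2 kcal/mol in electronic energy and -2.1 kcal/mol in the zero-point-corrected energy and so changes by 0.1 kcal/mol.

In this class, where 160 pairs of 145 reactions are counted, this change of the kind of energy shifts a reaction energy by 0.6 kcal/mol and the difference within a pair by 0.1 kcal/mol, median sizes; in eight pairs out of ten the difference changes by at most 0.1 kcal/mol; for the 60 pairs that can be ranked in electronic energy, the ranking in the zero-point-corrected energy is the same in 57, reversed in none and too close to call in 3; this pair is one of the pairs counted for the class.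

Given a further pair from this class, no correction is applied: the difference in electronic energy is taken over in the zero-point-corrected energy, and eight times out of ten that misses by 0.1 kcal/mol or less; of the 60 ranked pairs the ranking survives in 57; one reaction energy alone shifts by 0.6 kcal/mol in the median, at least double the 0.1 kcal/mol of a difference; the accuracy of the harmonic treatment is not what these counts test.

In this pair the difference changes by 0.1 kcal/mol, within the rule's 0.1 kcal/mol; the ranking is the same both times: the methoxy member lies lower in electronic energy and in the zero-point-corrected energy.

How often such an estimate holds was counted on some computed cases of the class; for further cases it may hold less often.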